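Accept nothing that cannot be read off a structure. At the reactant end of the path stand two separate molecules, and every atom that matters carries a label: `C=C/[CH:3]=[N+:7](/C)[O-:2].O=C1OC[CH:6]=[CH:9]1>>C=C[C@H:3]1[N:7](C)[O:2][C@H:6]2COC(=O)[C@@H:9]12`. The step drawn here, read from left to right, is a 1,3-dipolar cycloaddition of a nitrone to an alkene.

Check the left side atom by atom. In the first molecule C3 is doubly bonded to N7, and N7 also carries a methyl group and O2. The formal charges are plus on N7 and minus on O2. C3 bears a vinyl group. In the second molecule C6 and C9 share a double bond inside a ring of five atoms; C9 is bonded to the carbonyl carbon of that ring, and C6 to its methylene carbon.

Now check the right side. Two bonds form, C3-C9 and O2-C6, and the atoms C3, N7, O2, C6 and C9 close a new ring of five atoms, which shares C6 and C9 with the old ring. C3-N7 drops to a single bond, and C9-C6 drops to a single bond. The vinyl group stays on C3 and the methyl group stays on N7. The drawn product carries no formal charges.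

That much the drawing settles. Energies and distances belong to the calculation, and its terms come up front: unless the sentence names something else, read every energy as electronic energy at B3LYP-D3(BJ)/def2-SVP in the gas phase and every barrier as measured from the complex of the two partners. As for the bonds, by bond order is meant the Wiberg bond order in the IAO basis, by charge the IAO charge.

How wide are the gaps from C3 to C9 and from O2 to C6 at the reactant side of the path? The point at 3% of the stretch of the path in which the bonds change has an electronic energy at B3LYP-D3(BJ)/def2-SVP in the gas phase of 3.4 kcal/mol above the complex of the two partners, with 2.85 Å for C3-C9 (bond order 0.04), 2.43 Å for O2-C6 (0.08). The path runs in one stage.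

Where along the stretch does the transition state lie? The transition state is reached at 56% of the stretch of the path in which the bonds change. How high does that saddle point stand? The climb comes out as a 16.1 kcal/mol barrier at B3LYP-D3(BJ)/def2-SVP in the gas phase, in electronic energy, above the complex of the two partners, with a 17.3 kcal/mol barrier at ωB97M-V/def2-TZVP//B3LYP-D3(BJ)/def2-SVP in the gas phase, in electronic energy, above the complex of the two partners beside it. And how far have C3-C9 and O2-C6 got in bond order there, taken as a pair? The two forming bonds have made 45% of their change in bond order at the transition state, on average: by that measure (under 40% early, over 60% late) it is central; where it lies on the way, in per cent of the stretch, is another measure.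

Take the same two bonds on the product side of the saddle: how long are C3-C9 and O2-C6 there, and where does the energy stand? The point at 97% of the stretch of the path in which the bonds change has an electronic energy at B3LYP-D3(BJ)/def2-SVP in the gas phase of 3.6 kcal/mol below the complex of the two partners, with 1.74 Å for C3-C9 (bond order 0.83), 1.49 Å for O2-C6 (0.89).

Even so, at 97% of that stretch the path is not yet at its end: the energy there lies 5.3 kcal/mol above the minimum at the product end of the path. The calculation gives a reaction energy of -8.9 kcal/mol at B3LYP-D3(BJ)/def2-SVP in the gas phase, in electronic energy, between the minima at the two ends of the path.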